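The bonds to make and break can be read off the drawn reaction `C[S@@:4]([CH2:9][CH3:2])=[N:3]S(=O)(=O)c1ccc(Br)cc1>>[CH2:2]=[CH2:9].C[S:4][NH:3]S(=O)(=O)c1ccc(Br)cc1`: H2-N3 forms, while H2-C2 and C9-S4 break. The reactant is one neutral molecule built around the sulfur atom S4, a stereocentre as drawn. S4 carries three groups: a methyl group, an ethyl group attached through its methylene carbon C9, and the nitrogen N3, drawn with a double bond to S4. The other carbon of the ethyl group is C2, a methyl carbon that bears H2 among its three hydrogens. N3 has no hydrogen in the reactant. Its other neighbour is the sulfur of a sulfonyl group, which bears two oxygens and a para-bromophenyl ring. The hydrogen H2 travels between two atoms, C2 and N3, that are linked in the reactant through C9 and S4. One molecule gives two products. C2-C9 rises to a double bond, and these two carbons leave as ethene. In the second product, S4 has two neighbours, the methyl carbon and N3, with a single bond drawn to N3, and N3 now bears the former H2.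

A card (a summary in numbers, counted over reactions of one class) of this reaction's class rests on 40 reactions that we have computed ourselves; each is, as drawn, a syn elimination of a sulfilimine over five centres, the nitrogen taking the beta hydrogen, giving an alkene and a sulfenamide; these reactions all start from an N-acylsulfilimine with an ethyl group or a tert-butyl group on sulfur, or an N-sulfonylsulfilimine with an ethyl group or a tert-butyl group on sulfur. All energies here are electronic, at ωB97M-V/def2-TZVP//B3LYP-D3(BJ)/def2-SVP in the gas phase, and a barrier is measured from the minimum at the reactant end of the path. With 33.9 kcal/mol as their median, eight of ten of the card's barriers fall between 30.0 kcal/mol and 35.7 kcal/mol. As an estimate for a member left out, the median of the others has a mean absolute error of 1.7 kcal/mol; for 70% of the members it lies within two kcal/mol. For this reaction the estimate, the median of the other members, is 33.7 kcal/mol. For this reaction the calculation gives a barrier of 34.3 kcal/mol. Of the card's barriers eight in ten fill a range, and this one lies inside it. By 0.6 kcal/mol the estimate is too low: a miss smaller than the card's mean error, 1.7 kcal/mol. At the saddle point, for H2-N3 eight of ten of the card's reactions have 1.40 Å to 1.47 Å, the card estimates 1.43 Å, and the calculation gives 1.42 Å; for H2-C2 eight of ten of the card's reactions have 1.25 Å to 1.30 Å, the card estimates 1.28 Å, and the calculation gives 1.28 Å; for C9-S4 eight of ten of the card's reactions have 2.39 Å to 2.55 Å, the card estimates 2.41 Å, and the calculation gives 2.41 Å.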